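`O=[C:6]=[C:1](F)F.FC(F)(F)[C:8]#[CH:3]`

The bonds to be made are C1-C3 and C6-C8, and both join the two reactant molecules of the labelled reaction `O=[C:6]=[C:1](F)F.FC(F)(F)[C:8]#[CH:3]>>O=[C:6]1[C:1](F)(F)[CH:3]=[C:8]1C(F)(F)F`. The step drawn here, read from left to right, is a [2+2] cycloaddition of a ketene with an alkyne to a cyclobutenone. The ketene `O=[C:6]=[C:1](F)F` has two cumulated double bonds at its central carbon, C6: one to oxygen and one to C1. C1 is the terminal carbon of the ketene and carries two fluorine atoms. The alkyne `FC(F)(F)[C:8]#[CH:3]` has its triple bond between C8 and C3. C3 is the terminal alkyne carbon and bears one hydrogen, and C8 bears the trifluoromethyl group. The product side holds one molecule, the cyclobutenone `O=[C:6]1[C:1](F)(F)[CH:3]=[C:8]1C(F)(F)F`. The new bond C1-C3 joins the fluorine-bearing carbon of the ketene to the hydrogen-bearing carbon of the alkyne. The new bond C6-C8 joins the central ketene carbon to the alkyne carbon with the trifluoromethyl group. The ring of the product has four atoms. No bond of either reactant is drawn as broken outright. C1-C6, double in the ketene, drops to a single bond. C8-C3, triple in the alkyne, is drawn double in the product. The geometries, the harmonic frequencies and the energies all come from one level, B3LYP-D3(BJ)/def2-SVP in the gas phase; each reaction energy is the difference between the separate, relaxed molecules of the two sides: what the product side has, less what the reactant side has; the class is one in which two molecules become one; 298.15 K, every species an ideal gas at 1 atm. The electronic reaction energy of this step, -73.6 kcal/mol, becomes -57.6 kcal/mol in free energy: the correction amounts to +16.0 kcal/mol. By itself the entropy term is +13.0 kcal/mol: of two molecules' translation and rotation only one molecule's is left in the product; the rest of the correction, +3.0 kcal/mol, is zero-point energy and thermal enthalpy. Across all classes, over 22,021 computed steps in which two molecules become one (none larger than 28 non-hydrogen atoms), the median correction is +18.1 kcal/mol, four in five from +16.1 kcal/mol to +19.7 kcal/mol; for a similar step of a class not counted here: add 18.1 kcal/mol to its electronic reaction energy; margin 2.0 kcal/mol. The margin is too narrow for some kinds of joining, though, whose correction is only about 15 kcal/mol. Set apart as this class, 76 counted steps show a median correction of +15.9 kcal/mol, with +15.0 kcal/mol to +17.3 kcal/mol for four in five; this step's own correction lies inside that range. The reaction energy in free energy of a further step of this class is estimated by its electronic reaction energy plus 15.9 kcal/mol, the margin being 1.4 kcal/mol, that range's farthest reach from its median; the margins told here describe the correction's spread, not the reaction energy's accuracy. For this step the count of molecules alone leads to -55.5 kcal/mol, the calculation to -57.6 kcal/mol: a gap of 2.1 kcal/mol, outside the count's margin of 2.0 kcal/mol. With the class known, -73.6 kcal/mol plus 15.9 kcal/mol comes to -57.7 kcal/mol, which leaves 0.1 kcal/mol to the computed -57.6 kcal/mol, inside the class's margin of 1.4 kcal/mol; of the two the class's rule lands nearer.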